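The starting material is an allyl aryl ether: a benzene ring that carries an allyloxy group and, opposite it, a methoxymethyl group. The product is a cyclohexadienone with the allyl group on the ring carbon next to the carbonyl.

`COC[c:2]1[cH:4][cH:13][c:8]([O:11][CH2:7][CH:5]=[CH2:9])[cH:12][cH:10]1>>COC[C:2]1=[CH:4][C@H:13]([CH2:9][CH:5]=[CH2:7])[C:8](=[O:11])[CH:12]=[CH:10]1`

As drawn, C13-C9 forms and O11-C7 breaks; the six reacting atoms make a chair-shaped ring at the transition state.

In the order reactant end of the path, transition state, product end, the bonds that change have these Wiberg orders (IAO basis, at B3LYP-D3(BJ)/def2-SVP): C13-C9 0.00, 0.37, 0.94; O11-C7 0.95, 0.30, 0.01; C8-O11 1.06, 1.45, 1.79; C7-C5 1.02, 1.51, 1.96; C13-C8 1.35, 1.17, 0.95; C5-C9 1.97, 1.43, 1.03; C13-C4 1.46, 1.26, 1.03; C4-C2 1.39, 1.56, 1.77; C2-C10 1.41, 1.24, 1.10; C10-C12 1.44, 1.61, 1.75.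

O11-C7 is the link between the ether oxygen and the allyl methylene group, and C13-C9 joins the ring carbon beside the oxygen-bearing carbon to the terminal carbon of the allyl group. In the computed bond orders, of the bonds that form or break, O11-C7, which breaks, has come furthest at the transition state, 69% of its change in bond order, and C13-C9, which forms, least, 39%.

The synchronicity at the transition state is 0.72: it is counted only over the bonds that form or break (C13-C9 and O11-C7), not over those that only change their order, and 1 would mean that all of them have gone through the same share of their change in bond order.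

In e, and once more in the order reactant end of the path, transition state, product end, the labelled atoms bear these IAO charges, at B3LYP-D3(BJ)/def2-SVP: C13 -0.17, -0.15, -0.15; C8 0.20, 0.27, 0.35; O11 -0.33, -0.45, -0.41; C7 -0.04, -0.15, -0.29; C5 -0.13, -0.16, -0.11; C9 -0.29, -0.20, -0.22; C4 -0.14, -0.14, -0.12; C2 -0.04, -0.03, -0.03; C10 -0.13, -0.13, -0.11; C12 -0.20, -0.18, -0.19.

O11 is the ether oxygen that becomes the carbonyl oxygen of the dienone, and C7 is the methylene carbon attached to it in the ether, which ends up as the terminal alkene carbon of the product. The calculation finds that among the labelled atoms O11 and C7 have become more negative on the way to the transition state, by 0.12 e and 0.11 e, more than any other.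

About half of the shift in charge on the labelled atoms is done by the transition state.

Added up over the changing bonds that end at one atom, the Wiberg orders at the reactant end of the path, at the transition state and at the product end come to: O11 (O11-C7 and C8-O11): 2.01, 1.75, 1.80, at the transition state neither lowest nor highest by as much as 0.10; C7 (O11-C7 and C7-C5): 1.97, 1.81, 1.97, lowest at the transition state.

For the passage of the allyl group from O11 to C13 the calculation gives a 39.9 kcal/mol barrier in electronic energy above the reactant at its lowest located minimum at ωB97M-V/def2-TZVP//B3LYP-D3(BJ)/def2-SVP in the gas phase.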